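`[RhH2+:4]<-1<-2(<-[OH:7]C)(<-[P:1](c3ccccc3)(c3ccccc3)CCC[P:5]2(c2ccccc2)c2ccccc2)<-[CH:8](=[CH2:2]1)CONC(=[O:6])C1=CC[C@@H](C1)N`

The organic partner is a terminal alkene, C8-C2, held side-on by Rh4, and C8 carries a methylene that runs through an oxygen and a nitrogen to the carbonyl with O6, on a cyclopentene ring bearing an amine. You asked where H4 goes from this cationic rhodium complex, and here is the step: `[RhH2+:4]<-1<-2(<-[OH:7]C)(<-[P:1](c3ccccc3)(c3ccccc3)CCC[P:5]2(c2ccccc2)c2ccccc2)<-[CH:8](=[CH2:2]1)CONC(=[O:6])C1=CC[C@@H](C1)N>>[RhH+:4]<-1([C@@H:8](CONC(C2C[C@H](CC=2)N)=[O:6])[CH3:2])(<-[P:5](c2ccccc2)(c2ccccc2)CCC[P:1]1(c1ccccc1)c1ccccc1)<-[OH:7]C`

The step is a hydride shift from a cationic rhodium dihydride to the end carbon of a bound alkene. In the starting complex Rh4 holds bis(diphenylphosphino)propane and methanol, and it also holds H4 and a second hydride. The complex holds one positive charge overall, and the counterion was left out. The source of energies and coordinates is the neural network potential OrbMol v2. The alkene starts lined up with the bond from Rh4 to H4, so no turn is in the barrier. This is a single step of the cycle, from a complex treated as formed.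

The forecast came first, made with the kind of step, the drawing and a short note on the start, and no number. The forecaster reasoned that H4 would pass to C2 while C8 stayed on the metal as an alkyl, with only a small in-plane slip needed. It judged that the cationic rhodium centre made the bound alkene electrophilic and that the pair of hydrides left the metal labile, which pointed to a small barrier. It took the weakly held methanol for a spectator and the remote amide and amine-bearing ring for bystanders. It thought the wide chelate and its phenyl rings crowded the metal, which was ending up on the more hindered internal carbon, and that this would add a little to the barrier, while the oxygen on the side chain would give C8 a small help. It pictured a fairly early to middling saddle, with Rh4-H4 stretching only modestly as the hydrogen stayed bridging and tightly tied to the metal.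

Now for the calculation. OrbMol v2 aims to copy ωB97M-V/def2-TZVPD; a small network trained at that level on similar steps corrected the electronic energies. Every energy here carries that correction. Values are gas-phase electronic energy, measured from the starting form. The step climbs an activation barrier of 4.8 kcal/mol. The barrier belongs to a single starting conformer. Set against this result, the forecast of 7.5 kcal/mol for the barrier turned out 2.7 kcal/mol too high. The end lies at -0.2 kcal/mol against the start, which counts as level. Zero-point energy is left out of the electronic energies, while a hydrogen moves in this step.

Turning to the geometry, C2-H4 forms while Rh4-H4 and Rh4-C2 turn into an agostic contact. Rh4-H4 is 1.57 Å in the starting form, 1.62 Å at the top of the barrier and 1.87 Å in the final form. On this bond, the guess for Rh4-H4 in the transition state, 1.67 Å, ended up 0.05 Å too long. Rh4-C2 is 2.27 Å in the starting form, 2.24 Å at the top of the barrier and 2.34 Å in the final form. C2-H4 is 1.18 Å in the final form, and no length is given for C2-H4 at the saddle, where the method is less certain. At the end H4 and C2 are held by Rh4 in an agostic contact, which the drawing does not show. C8-C2 passes from 1.37 Å through 1.42 Å at the top of the barrier to 1.50 Å. Rh4-C8 goes from 2.13 Å at the top of the barrier to 2.06 Å in the final form. Rh4-P1 reads 2.33 Å at the top of the barrier, against 2.39 Å in the starting form and 2.24 Å in the final form, and Rh4-P5 passes from 2.28 Å through 2.33 Å at the top of the barrier to 2.38 Å. The contact H7···O6 stays at 1.7 Å throughout. Forms with the ligands rearranged were not computed.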